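In `CN(C)C(=O)[C@H:6]1[CH2:7][N:5](C)[C:9]1=O>>CN(C)C(=O)[CH:6]=[CH2:7].C[N:5]=[C:9]=O`, C6-C9 and C7-N5 have to break, while C6-C7 and N5-C9 have to gain double-bond character.

The step drawn here, read from left to right, is a [2+2] cycloreversion of a beta-lactam to an alkene and an isocyanate.

What does the starting molecule look like? The reactant `CN(C)C(=O)[C@H:6]1[CH2:7][N:5](C)[C:9]1=O` contains a four-membered ring of C6, C7, N5 and C9. C9 is the ring's carbonyl carbon, bonded to its oxygen, to N5 and to C6. N5 is the ring nitrogen and carries a methyl group. C7 is a methylene carbon with two hydrogens, joined to N5 and to C6. C6 is a stereocentre as drawn: it carries one hydrogen and, outside the ring, a dimethylamide group.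

Which ring bonds part, and which remain? The four ring bonds make two pairs, each pair lying on opposite sides of the ring. C6-C9 joins the carbon that bears the dimethylamide group to the carbonyl carbon, and this bond breaks. C7-N5 joins the methylene carbon to the ring nitrogen, and this bond breaks as well. Each of these two bonds links an atom of one product to an atom of the other. C6-C7 and N5-C9 each lie within one product.

What comes out? The ring is gone, and two molecules stand in its place. In the alkene `CN(C)C(=O)[CH:6]=[CH2:7]`, C6-C7 is the new double bond: C6 bears its hydrogen and the dimethylamide group, and C7 is a methylene end. C6 is a stereocentre no longer. In the isocyanate `C[N:5]=[C:9]=O`, N5-C9 is the new double bond: N5 bears the methyl group, and C9 bears its oxygen, now with two double bonds.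

In this class one molecule passes through the saddle point; level, geometries and harmonic frequencies: B3LYP-D3(BJ)/def2-SVP; an ideal gas, 298.15 K, 1 atm; barriers count from the reactant at its lowest located minimum.

Added here are the changes in zero-point energy and thermal enthalpy and the entropy term, which is minus the temperature times the change in entropy.

56.5 kcal/mol in electronic energy, 51.0 kcal/mol in free energy: a correction of -5.5 kcal/mol.

By itself the entropy term is -2.7 kcal/mol: on one molecule's way to the saddle point, translation and nearly all rotation stay as they were.

Four in five of 43 counted reactions of the class show a correction from -4.8 kcal/mol to -2.3 kcal/mol, median -3.8 kcal/mol; here it lies under that range.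

Taking 3.8 kcal/mol off the electronic barrier of each of these reactions gave the one in free energy to within 1.5 kcal/mol in at least four cases in five: the margin to keep.

For this reaction the median correction gives 52.7 kcal/mol, the computed barrier 51.0 kcal/mol: a gap of 1.7 kcal/mol, outside the margin.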